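Bonds to track in `C[Se@:4](=[O:3])[C:1]1([CH2:6]c2ccccc2)CCC1>>C[Se:4][OH:3].c1ccc([CH:6]=[C:1]2CCC2)cc1`: H6-O3 forms, H6-C6 breaks, C1-Se4 breaks. As drawn, from left to right, this step is a selenoxide syn elimination. Reading the drawing: selenium carries a methyl group, the oxygen O3 and the ring carbon C1. C1 is a member of a four-membered ring and also carries C6, which bears the phenyl group and H6. So O3 has to take H6 from C6, selenium has to leave C1, Se4-O3 drops to a single bond, and C6-C1 rises to a double bond. Two molecules come out: one holds selenium, O3 and H6, and the other keeps the four-membered ring and the phenyl group.

The saddle point and the minima on both sides were optimised at B3LYP-D3(BJ)/def2-SVP in gas phase; every other level in these notes is a single point on those geometries. How high is the barrier at that level, and what is the reaction energy? And how far do those two numbers differ at the other levels? For the convention: unless something else is named, an energy here is an electronic energy at B3LYP-D3(BJ)/def2-SVP in the gas phase and a barrier is counted from the reactant at its lowest located minimum. The calculation gives an 18.3 kcal/mol barrier in electronic energy above the reactant at its lowest located minimum at B3LYP-D3(BJ)/def2-SVP in the gas phase, along with a reaction energy that comes to 1.5 kcal/mol in electronic energy between the separate, relaxed molecules of the two sides at B3LYP-D3(BJ)/def2-SVP in the gas phase.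

Now the other levels, one name at a time, starting with M06-2X/6-31G(d). This single point comes out with a 24.1 kcal/mol barrier in electronic energy above the reactant at its lowest located minimum at M06-2X/6-31G(d)//B3LYP-D3(BJ)/def2-SVP in the gas phase, along with a reaction energy that comes to 1.5 kcal/mol in electronic energy between the separate, relaxed molecules of the two sides at M06-2X/6-31G(d)//B3LYP-D3(BJ)/def2-SVP in the gas phase. What is the shift? Set against B3LYP-D3(BJ)/def2-SVP, M06-2X/6-31G(d)//B3LYP-D3(BJ)/def2-SVP raises the barrier, counted from the reactant at its lowest located minimum, by 5.8 kcal/mol; both barriers are in electronic energy in the gas phase.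

Next is M06-2X/def2-TZVP, which swaps the basis set. Its single point holds a 25.1 kcal/mol barrier in electronic energy above the reactant at its lowest located minimum at M06-2X/def2-TZVP//B3LYP-D3(BJ)/def2-SVP in the gas phase, and beside it stands a reaction energy that comes to 0.7 kcal/mol in electronic energy between the separate, relaxed molecules of the two sides at M06-2X/def2-TZVP//B3LYP-D3(BJ)/def2-SVP in the gas phase. Again the shift: set against B3LYP-D3(BJ)/def2-SVP, M06-2X/def2-TZVP//B3LYP-D3(BJ)/def2-SVP raises the barrier, counted from the reactant at its lowest located minimum, by 6.8 kcal/mol; both barriers are in electronic energy in the gas phase.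

On to PBE0-D3(BJ)/def2-SVP, a different name on the first basis set. Computed here are a 19.4 kcal/mol barrier in electronic energy above the reactant at its lowest located minimum at PBE0-D3(BJ)/def2-SVP//B3LYP-D3(BJ)/def2-SVP in the gas phase and a reaction energy that comes to 4.9 kcal/mol in electronic energy between the separate, relaxed molecules of the two sides at PBE0-D3(BJ)/def2-SVP//B3LYP-D3(BJ)/def2-SVP in the gas phase. What is the shift this time? Set against B3LYP-D3(BJ)/def2-SVP, PBE0-D3(BJ)/def2-SVP//B3LYP-D3(BJ)/def2-SVP raises the barrier, counted from the reactant at its lowest located minimum, by 1.1 kcal/mol; both barriers are in electronic energy in the gas phase.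

Then PBE0-D3(BJ)/def2-TZVP, the basis set swapped once more. That single point has a 22.1 kcal/mol barrier in electronic energy above the reactant at its lowest located minimum at PBE0-D3(BJ)/def2-TZVP//B3LYP-D3(BJ)/def2-SVP in the gas phase, along with a reaction energy that comes to 5.3 kcal/mol in electronic energy between the separate, relaxed molecules of the two sides at PBE0-D3(BJ)/def2-TZVP//B3LYP-D3(BJ)/def2-SVP in the gas phase. Its shift: set against B3LYP-D3(BJ)/def2-SVP, PBE0-D3(BJ)/def2-TZVP//B3LYP-D3(BJ)/def2-SVP raises the barrier, counted from the reactant at its lowest located minimum, by 3.8 kcal/mol; both barriers are in electronic energy in the gas phase.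

One level remains, ωB97X-D/def2-SVP. In the calculation it comes with a 23.3 kcal/mol barrier in electronic energy above the reactant at its lowest located minimum at ωB97X-D/def2-SVP//B3LYP-D3(BJ)/def2-SVP in the gas phase and a reaction energy that comes to 1.9 kcal/mol in electronic energy between the separate, relaxed molecules of the two sides at ωB97X-D/def2-SVP//B3LYP-D3(BJ)/def2-SVP in the gas phase. And the shift for this last one? Set against B3LYP-D3(BJ)/def2-SVP, ωB97X-D/def2-SVP//B3LYP-D3(BJ)/def2-SVP raises the barrier, counted from the reactant at its lowest located minimum, by 5.0 kcal/mol; both barriers are in electronic energy in the gas phase.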